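The question is how high the barrier of the step below is, and which number the phrase "the barrier" refers to.

In the reaction `CC/[N:4]=[CH:7]/[CH:6]=[CH:2]\[O:1][SiH:8](C)C>>CC[N:4](/[CH:7]=[CH:6]\[CH:2]=[O:1])[SiH:8](C)C`, the nitrogen N4 carries an ethyl group and stands in a double bond to C7, while the oxygen O1 carries a silyl group. Its silicon, Si8, bears one hydrogen and two methyl groups. Between N4 and O1 runs a chain of three carbons, C7, C6 and C2, each with one hydrogen, so the reacting chain counts five atoms from nitrogen to oxygen. The ethyl group stays on N4 on both sides of the arrow.

Comparing the two sides gives the bond changes. The N4-Si8 bond forms and the O1-Si8 bond breaks. Along the chain, C7-C6 rises to a double bond and C2-O1 rises to a double bond, while N4-C7 drops to a single bond and C6-C2 drops to a single bond.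

The step drawn here, read from left to right, is a 1,5-shift of a silyl group from oxygen to nitrogen.

Several things remain open. How high is the saddle point? From which point on the energy surface is that height taken? What happens to the number at other levels of theory on the same geometries, and what happens when a solvent surrounds the molecule?

For the energies, barriers are counted from the reactant at its lowest located minimum; unless something else is named they are given in electronic energy, in the gas phase, at ωB97M-V/def2-TZVP//B3LYP-D3(BJ)/def2-SVP. The calculation finds a barrier in electronic energy above the reactant at its lowest located minimum at ωB97M-V/def2-TZVP//B3LYP-D3(BJ)/def2-SVP in the gas phase that comes to 3.4 kcal/mol.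

This step involves one molecule, so the question of the starting point concerns the minima of that molecule. The path has a minimum at its reactant end, and that minimum is a starting point of its own. The step shows a barrier in electronic energy above the minimum at the reactant end of the path at ωB97M-V/def2-TZVP//B3LYP-D3(BJ)/def2-SVP in the gas phase that comes to 3.4 kcal/mol.

The next question concerns the level of theory. Keeping the structures of the saddle point and of the minima on both sides as B3LYP-D3(BJ)/def2-SVP gave them, the barrier in electronic energy above the reactant at its lowest located minimum in the gas phase is 3.5 kcal/mol at B3LYP-D3(BJ)/def2-SVP, 3.5 kcal/mol at B3LYP-D3(BJ)/6-31G(d), 3.2 kcal/mol at ωB97X-D/def2-SVP and 3.4 kcal/mol at ωB97M-V/def2-TZVP. Taking the shifts one at a time, in electronic energy in the gas phase, the change from B3LYP-D3(BJ)/def2-SVP to B3LYP-D3(BJ)/6-31G(d)//B3LYP-D3(BJ)/def2-SVP moves the barrier, counted from the reactant at its lowest located minimum, by 0.0 kcal/mol, which counts as about the same. In the same way, in electronic energy in the gas phase, the change from B3LYP-D3(BJ)/def2-SVP to ωB97X-D/def2-SVP//B3LYP-D3(BJ)/def2-SVP moves the barrier, counted from the reactant at its lowest located minimum, by 0.2 kcal/mol, which counts as about the same.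

The surrounding medium comes last, with two solvents, each in two models. Taking the first solvent, going from the gas phase to a conductor-like polarizable continuum model of acetonitrile at B3LYP-D3(BJ)/def2-SVP, in electronic energy, lowers the barrier, counted from the reactant at its lowest located minimum, by 1.5 kcal/mol. With its second model, going from the gas phase to the SMD (solvation model based on density) continuum model of acetonitrile at B3LYP-D3(BJ)/def2-SVP, in electronic energy, lowers the barrier, counted from the reactant at its lowest located minimum, by 1.5 kcal/mol. Turning to the other solvent, going from the gas phase to a conductor-like polarizable continuum model of toluene at B3LYP-D3(BJ)/def2-SVP, in electronic energy, moves the barrier, counted from the reactant at its lowest located minimum, by 0.8 kcal/mol, which counts as about the same. With the second model of that solvent, going from the gas phase to the SMD (solvation model based on density) continuum model of toluene at B3LYP-D3(BJ)/def2-SVP, in electronic energy, moves the barrier, counted from the reactant at its lowest located minimum, by 0.6 kcal/mol, which counts as about the same.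

The step leads to `CC[N:4](/[CH:7]=[CH:6]\[CH:2]=[O:1])[SiH:8](C)C`, with the silyl group on N4 and a carbonyl group at C2. For this product the calculation arrives at a -0.4 kcal/mol reaction energy in electronic energy between the minima at the two ends of the path at ωB97M-V/def2-TZVP//B3LYP-D3(BJ)/def2-SVP in the gas phase. Beside it stands a -1.6 kcal/mol reaction energy in electronic energy between the minima at the two ends of the path at B3LYP-D3(BJ)/def2-SVP in the gas phase.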